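`C[CH:9]=[N+:6]=[N-:3].CC(C)(C)OC[C:8]#[CH:7]`

We have two bonds to make, C9-C8 and N3-C7, and the board shows where they go: `C[CH:9]=[N+:6]=[N-:3].CC(C)(C)OC[C:8]#[CH:7]>>CC(C)(C)OC[C:8]1=[CH:7][N:3]=[N:6][C@H:9]1C`. As drawn, from left to right, this step is a 1,3-dipolar cycloaddition of a diazo compound to an alkyne. Let us read the two partners slowly. C9 carries a methyl group and a hydrogen, and it stands at one end of the chain of C9, N6 and N3, with N3 as the terminal nitrogen. In the alkyne, C7 carries the hydrogen, and C8 carries the methylene group that leads to the ether oxygen and its tert-butyl group. The new bonds link these ends, so a ring closes in the product: C8, C7, N3, N6 and C9, five atoms as drawn. C9-N6 drops to a single bond. C8-C7, triple in the reactant, stands double in the product.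

The saddle point, where the reacting atoms form a ring of five atoms, and the minima on both sides were optimised at B3LYP-D3(BJ)/def2-SVP. Every other level we discuss today is a single point on those geometries. How high is this saddle point above the two partners? What happens to that number when we hold the geometries and change the level? Where does the product land? What follows is electronic energy at B3LYP-D3(BJ)/def2-SVP in the gas phase, with each barrier counted from the separated molecules, wherever nothing else is named.

We take the shifts one level at a time, beginning with the level that changes the basis set alone: going from B3LYP-D3(BJ)/def2-SVP to B3LYP-D3(BJ)/6-31G(d)//B3LYP-D3(BJ)/def2-SVP, in electronic energy in the gas phase, lowers the barrier, counted from the separated molecules, by 1.2 kcal/mol. Next we keep the basis set of the geometry's own level and change the functional: going from B3LYP-D3(BJ)/def2-SVP to PBE0-D3(BJ)/def2-SVP//B3LYP-D3(BJ)/def2-SVP, in electronic energy in the gas phase, moves the barrier, counted from the separated molecules, by 0.5 kcal/mol: the two values count as about the same. The remaining two levels share one basis set, each with a functional of its own. Here is the first of them: going from B3LYP-D3(BJ)/def2-SVP to M06-2X/6-311+G(d,p)//B3LYP-D3(BJ)/def2-SVP, in electronic energy in the gas phase, raises the barrier, counted from the separated molecules, by 3.7 kcal/mol. And here is the second: going from B3LYP-D3(BJ)/def2-SVP to ωB97X-D/6-311+G(d,p)//B3LYP-D3(BJ)/def2-SVP, in electronic energy in the gas phase, raises the barrier, counted from the separated molecules, by 4.1 kcal/mol.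

Now we write the barriers themselves in the same order. Our starting point is a barrier of 9.5 kcal/mol in electronic energy above the separated molecules at B3LYP-D3(BJ)/def2-SVP in the gas phase. Beneath it goes a barrier of 8.3 kcal/mol in electronic energy above the separated molecules at B3LYP-D3(BJ)/6-31G(d)//B3LYP-D3(BJ)/def2-SVP in the gas phase. The next line carries a barrier of 9.0 kcal/mol in electronic energy above the separated molecules at PBE0-D3(BJ)/def2-SVP//B3LYP-D3(BJ)/def2-SVP in the gas phase. Then comes a barrier of 13.2 kcal/mol in electronic energy above the separated molecules at M06-2X/6-311+G(d,p)//B3LYP-D3(BJ)/def2-SVP in the gas phase. The column closes with a barrier of 13.6 kcal/mol in electronic energy above the separated molecules at ωB97X-D/6-311+G(d,p)//B3LYP-D3(BJ)/def2-SVP in the gas phase.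

That leaves the far end of the path, the product with its closed ring, and we keep the same order of levels. We open this column with a reaction energy that comes to -58.7 kcal/mol in electronic energy between the separate, relaxed molecules of the two sides at B3LYP-D3(BJ)/def2-SVP in the gas phase. The calculation continues with a reaction energy that comes to -62.4 kcal/mol in electronic energy between the separate, relaxed molecules of the two sides at B3LYP-D3(BJ)/6-31G(d)//B3LYP-D3(BJ)/def2-SVP in the gas phase. Under that we note a reaction energy that comes to -67.5 kcal/mol in electronic energy between the separate, relaxed molecules of the two sides at PBE0-D3(BJ)/def2-SVP//B3LYP-D3(BJ)/def2-SVP in the gas phase. The following line has a reaction energy that comes to -58.5 kcal/mol in electronic energy between the separate, relaxed molecules of the two sides at M06-2X/6-311+G(d,p)//B3LYP-D3(BJ)/def2-SVP in the gas phase. Our final line holds a reaction energy that comes to -61.9 kcal/mol in electronic energy between the separate, relaxed molecules of the two sides at ωB97X-D/6-311+G(d,p)//B3LYP-D3(BJ)/def2-SVP in the gas phase.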